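The methylthio member: `FC(F)(F)[C:4]([CH:2]=[C:10]=[O:8])=[O:1].CS[C:3]#[CH:5]>>CS[c:3]1[o:1][c:4](C(F)(F)F)[cH:2][c:10](=[O:8])[cH:5]1`. The trifluoromethyl member: `FC(F)(F)[C:4]([CH:2]=[C:10]=[O:8])=[O:1].FC(F)(F)[C:3]#[CH:5]>>FC(F)(F)[c:4]1[cH:2][c:10](=[O:8])[cH:5][c:3](C(F)(F)F)[o:1]1`. The pair shown is made of two reactions of a single class: from left to right as drawn, a [4+2] cycloaddition of an alpha-oxoketene with an alkyne to a 4H-pyran-4-one each time.

Same in both: the alpha-oxoketene on the left, `[O:8]=[C:10]=[CH:2][C:4](=[O:1])C(F)(F)F`. Its C4 carries O1 and a trifluoromethyl group, and its C2 links C4 to the ketene carbon C10. Also the same: the other left-hand partner is an alkyne with C3 triple-bonded to C5, and C5 carries a hydrogen. The right-hand side of each member is a single molecule with a six-membered ring. Its ring atoms, in order, are O1, C3, C5, C10, C2 and C4.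

New on the right: O1-C3 forms, and C10-C5 forms. As drawn, no pair of bonded atoms on the left ends up separated on the right. The remaining changes are in bond type: O1-C4 drops to a single bond, C4-C2 rises to a double bond, C2-C10 drops to a single bond, and the triple bond C3-C5 is a double bond in the ring.

The one changed group: C3 carries the methylthio group in the methylthio member, `[CH:5]#[C:3]SC`, and a trifluoromethyl group in the trifluoromethyl member, `[CH:5]#[C:3]C(F)(F)F`. Note to self: the trifluoromethyl group on C4 belongs to both members, and the change is the group on C3. On the right the group is still on C3, in `CS[c:3]1[cH:5][c:10](=[O:8])[cH:2][c:4](C(F)(F)F)[o:1]1` and `[O:8]=[c:10]1[cH:2][c:4](C(F)(F)F)[o:1][c:3](C(F)(F)F)[cH:5]1`. On both sides it sits directly on an atom whose bonds change: C3 takes the new bond to O1 and is one end of C3-C5.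

The structures of reactants and products were optimised once, at B3LYP-D3(BJ)/def2-SVP, and both levels use them; lower means more negative or less positive, and a lower member is named only where the two differ by more than 1.0 kcal/mol; for both members the reaction energy is taken between the separate, relaxed molecules of the two sides, right-hand side less left-hand side; only the level changes; the reaction energies stay electronic and in the gas phase.

The methylthio member's reaction energy at M06-2X/def2-TZVP amounts to -56.8 kcal/mol, the trifluoromethyl member's to -58.5 kcal/mol; the trifluoromethyl member's reaction energy is the lower of the two, by 1.7 kcal/mol.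

At ωB97M-V/def2-TZVP, -57.1 kcal/mol is computed as the reaction energy of the methylthio member, -58.3 kcal/mol as that of the trifluoromethyl member, so that the trifluoromethyl member lies 1.2 kcal/mol lower.

The trifluoromethyl member's reaction energy less the methylthio member's equals the energy of an exchange on paper, in which the trifluoromethyl member's reaction runs forwards and the methylthio member's backwards.

From M06-2X/def2-TZVP to ωB97M-V/def2-TZVP, -0.3 kcal/mol is the shift of the methylthio member's reaction energy and +0.2 kcal/mol that of the trifluoromethyl member's; the difference reads -1.7 kcal/mol at M06-2X/def2-TZVP and -1.2 kcal/mol at ωB97M-V/def2-TZVP and so changes by 0.5 kcal/mol.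

From 229 reactions of this class 333 pairs were formed and counted: this change of level shifts a reaction energy by 0.5 kcal/mol and the difference within a pair by 0.3 kcal/mol, median sizes; in eight pairs out of ten the difference changes by at most 0.6 kcal/mol; of 214 pairs with a lower member at M06-2X/def2-TZVP, that member is still the lower at ωB97M-V/def2-TZVP in 202, the other one in none, and the call is too close in 12; this pair was itself counted.

If the pair is a new one of this class, carry the difference at M06-2X/def2-TZVP over unchanged; eight times out of ten the difference at ωB97M-V/def2-TZVP lies within 0.6 kcal/mol of that; the lower member stays the lower in 202 of 214 pairs that can be ranked; for a single reaction energy the median shift is 0.5 kcal/mol, above the difference's 0.3 kcal/mol yet under two times that; the accuracy of either level is not what these counts test.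

The rule, applied to this pair, misses by 0.5 kcal/mol, within the 0.6 kcal/mol allowed; the trifluoromethyl member stays the lower member, at M06-2X/def2-TZVP and at ωB97M-V/def2-TZVP.

How often such an estimate holds was counted on some computed cases of the class; for further cases it may hold less often.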